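`O=[C:1]1[CH:2]=[C:7](Cl)[C@@H:9]1F`

A: Start with the groups on the ring. C9 carries fluorine and one hydrogen, C7 carries chlorine, C2 carries one hydrogen, and C1 is the carbonyl carbon, with its oxygen outside the ring.

B: And the reaction as drawn?

A: It is `O=[C:1]1[CH:2]=[C:7](Cl)[C@@H:9]1F>>O=[C:1]=[CH:2]/[C:7](Cl)=[CH:9]\F`.

B: Count the ring on the left for me.

A: It has four atoms: C1, C2, C7 and C9. C2 and C7 share the ring's double bond, and C9 is a stereocentre.

B: And on the right there is an open chain. What is its order of atoms?

A: The chain runs from the oxygen through C1, C2 and C7 to C9, with C9 as the far end.

B: Then which ring bond breaks?

A: C1-C9 breaks. It joins the carbonyl carbon to the fluorine-bearing carbon, and the open chain has no such link.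

B: That leaves three ring bonds. What happens to each of them?

A: C1-C2 rises to a double bond, so the carbonyl carbon ends with two double bonds, one to oxygen and one to C2. That end of the chain is a ketene. C7-C9 rises to a double bond, and C2-C7 drops to a single bond.

B: Does anything leave the molecule?

A: Nothing leaves. Fluorine, chlorine and both hydrogens stay on their carbons, so the two structures are isomers.

B: What becomes of the stereocentre at C9?

A: It is gone. In the product C9 is a double-bond carbon bearing fluorine and hydrogen, and the drawing fixes the geometry of that double bond.

B: No structure was relaxed in a solvent: each number there rests on single points at the gas-phase geometries and is set against the gas phase; energies are electronic, at B3LYP-D3(BJ)/def2-SVP, the barrier counted from the minimum at the reactant end of the path; 0.5 kcal/mol or less counts as about the same.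

A: The calculation gives this ring opening a barrier of 31.0 kcal/mol in the gas phase.

B: For acetonitrile, the conductor-like model raises the barrier by 1.8 kcal/mol; SMD raises it by 2.5 kcal/mol.

A: For toluene, the conductor-like model raises the barrier by 1.0 kcal/mol; SMD raises it by 1.7 kcal/mol.

B: In the conductor-like model the barrier comes out 0.8 kcal/mol higher in acetonitrile than in toluene.

A: Charges are IAO charges.

B: The labelled atoms are C1, the carbonyl carbon; C2, the ring carbon bearing hydrogen; C7, the chlorine-bearing carbon; and C9, the fluorine-bearing carbon: C1-C9 breaks, C1-C2 rises to a double bond, C7-C9 rises to a double bond, and C2-C7 drops to a single bond.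

A: Signs aside, the labelled atoms bear about as much charge at the transition state as at the reactant end of the path.

B: In every 100 steps computed alike whose labelled atoms bear about as much charge, signs aside, at the transition state, acetonitrile in the conductor-like model lowers the barrier in 51, raises it in 16 and leaves it about the same in 33: this step belongs to the 16 with the higher barrier; in SMD acetonitrile raises this step's barrier.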